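`O=c1o[cH:6][cH:7][cH:1][cH:2]1.c1coc([CH:9]=[CH2:8])n1`

The bonds to make are C2-C8 and C6-C9, in the reaction `O=c1o[cH:6][cH:7][cH:1][cH:2]1.c1coc([CH:9]=[CH2:8])n1>>O=C1O[C@H:6]2[CH:7]=[CH:1][C@@H:2]1[CH2:8][C@H:9]2c1ncco1`. The step drawn here, read from left to right, is a Diels-Alder reaction of a 2-pyrone with an alkene. One molecule is a six-membered ring of five carbons and one oxygen, with a carbonyl group on the carbon next to that oxygen. The other four ring carbons run C6, C7, C1, C2, each with one hydrogen; C6 is joined to the ring oxygen and C2 to the carbonyl carbon. The other molecule is an oxazole ring with a vinyl group on the carbon between its oxygen and nitrogen: C9 stands on that ring and bears one hydrogen, and C8 is the methylene end. C2-C8 joins the methylene end to the carbon beside the carbonyl group, and C6-C9 joins the oxazole-bearing carbon to the carbon beside the ring oxygen. C7-C6, C2-C1 and C8-C9 each drop to a single bond, and C1-C7 rises to a double bond. The product holds a new six-membered carbon ring through C6, C7, C1, C2, C8 and C9, spanned between C2 and C6 by the carbonyl carbon and the ring oxygen. Both barriers are electronic energies in the gas phase, counted from the separated molecules, on geometries from B3LYP-D3(BJ)/def2-SVP. +0.2 kcal/mol: by so much this step's barrier moves from M06-2X/def2-TZVP, 19.5 kcal/mol, to ωB97M-V/def2-TZVP, 19.7 kcal/mol. Among the 180 steps of its class computed alike the median move is +0.1 kcal/mol; between -0.3 kcal/mol and +0.4 kcal/mol lie eight of ten: this step lies inside that span. A small median move, +0.1 kcal/mol: the allowance is what to mind; the barrier at ωB97M-V/def2-TZVP of a next step computed alike is estimated by its barrier at M06-2X/def2-TZVP with the class's median added, give or take 0.4 kcal/mol: eight of ten or more of the counted steps lay inside. This step's own barriers, 19.5 kcal/mol at M06-2X/def2-TZVP and 19.7 kcal/mol at ωB97M-V/def2-TZVP, differ by 0.2 kcal/mol; adding the median gives 19.6 kcal/mol and leaves 0.1 kcal/mol: within the allowance. None of the 180 steps counted is this step.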